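`CC(C)C1([S@H+:3][Si-:2](C)C)CC1>>CC(C)C1([S:3][SiH:2](C)C)CC1`

`C[Si-:2](C)[S@H+:3]C1(c2cccc(Cl)c2)CC1>>C[SiH:2](C)[S:3]C1(c2cccc(Cl)c2)CC1`

As drawn, from left to right, either reaction is a shift of a hydrogen from sulfur to silicon in the Lewis adduct of a silylene with a single thiol molecule, the second half of the insertion into the S-H bond, computed in the gas phase.

In both reactions the reacting core is the same: silicon Si2, bearing two methyl groups, is bonded to sulfur S3, and S3 carries the hydrogen H3. As drawn, S3 has a formal positive charge and Si2 a formal negative charge. Each molecule also contains a three-membered carbon ring. One carbon of that ring is bonded to S3 in reactant and product alike. In the single step drawn, the bond Si2-H3 forms and the bond S3-H3 breaks, with H3 passing from sulfur to silicon. S3 and Si2 are joined on both sides of the arrow. The one group that is changed stands on the ring carbon bonded to S3: in the isopropyl member this carbon bears an isopropyl group, and in the 3-chlorophenyl member it bears a benzene ring with chlorine at the meta position. The group is bonded to neither S3 nor Si2; its attachment atom lies two bonds from S3 and three from Si2. The products carry no formal charges as drawn: S3 has two bonds, to the ring carbon and to Si2, and Si2 carries the former H3 and the two methyl groups.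

The geometries come from B3LYP-D3(BJ)/def2-SVP for both levels; the numbers compared are electronic energies in the gas phase; a gap is called only where it is larger than 1.0 kcal/mol; either member's barrier starts from the reactant at its lowest located minimum.

For the isopropyl member the barrier at B3LYP/def2-SVP is 10.9 kcal/mol, for the 3-chlorophenyl member it is 9.1 kcal/mol; the gap is 1.8 kcal/mol, and the lower barrier is the 3-chlorophenyl member's.

At B3LYP-D3(BJ)/def2-SVP the calculation gives 11.1 kcal/mol for the isopropyl member and 10.5 kcal/mol for the 3-chlorophenyl member; the gap, 0.6 kcal/mol, is too close to call.

The barriers move by +0.2 kcal/mol for the isopropyl member and by +1.4 kcal/mol for the 3-chlorophenyl member between B3LYP/def2-SVP and B3LYP-D3(BJ)/def2-SVP; with its sign, as the 3-chlorophenyl member's barrier less the isopropyl member's, the gap reads -1.8 kcal/mol and then -0.6 kcal/mol: a move of 1.2 kcal/mol.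

Taking the counted pairs of the class together, 157 pairs of 136 reactions, a gap moves by 0.8 kcal/mol in the median where a barrier moves by 0.8 kcal/mol (sizes alone), and by 2.2 kcal/mol or less in eight pairs of ten; the order that is called at B3LYP/def2-SVP, in 72 pairs, stands at B3LYP-D3(BJ)/def2-SVP in 31, is turned round in 7 and is too close to call in 34; this pair is among those counted.

If a further pair of this class is in question, carry the gap over from B3LYP/def2-SVP to B3LYP-D3(BJ)/def2-SVP unchanged and allow 2.2 kcal/mol, which covers eight cases of ten; the barriers themselves move no further in this class: 0.8 kcal/mol in the median against 0.8 kcal/mol; none of these numbers says how accurate either level is.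

With 1.2 kcal/mol, the move of this pair's gap lies within the allowance of 2.2 kcal/mol; the order of the two is called at B3LYP/def2-SVP and too close to call at B3LYP-D3(BJ)/def2-SVP.

How often such an estimate holds was counted on some computed cases of the class; for further cases it may hold less often.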